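`C[S@@H+:3][SiH2-:6]`

The bond to be made is Si6-H3 and the bond to be broken is S3-H3 in the reaction `C[S@@H+:3][SiH2-:6]>>C[S:3][SiH3:6]`. The step drawn here, read from left to right, is a shift of a hydrogen from sulfur to silicon in the Lewis adduct of a silylene with a single thiol molecule, the second half of the insertion into the S-H bond, computed in the gas phase. The reactant `C[S@@H+:3][SiH2-:6]` carries formal charges of opposite sign on two bonded atoms: S3 is positive, Si6 is negative, and the molecule as a whole is neutral. S3 bears three substituents, a methyl group, H3 and Si6, and the drawing gives it a defined configuration. Si6 bears S3 and two hydrogens. H3 is shifted between two atoms that are already bonded to each other. The product `C[S:3][SiH3:6]` carries no formal charges: the new Si6-H3 bond gives Si6 three hydrogens, and S3, with H3 gone, now bears the methyl group and Si6 alone. Counted from the reactant at its lowest located minimum: electronic energies, gas phase, geometries from B3LYP-D3(BJ)/def2-SVP throughout. +4.2 kcal/mol: by so much this step's barrier moves from B3LYP-D3(BJ)/def2-SVP, 15.1 kcal/mol, to ωB97M-V/def2-TZVP, 19.3 kcal/mol. The moves of 141 steps computed alike in its class have the median +3.7 kcal/mol; eight of ten of those steps lie between +2.9 kcal/mol and +4.8 kcal/mol: this step lies inside that span. The class's median added to the barrier at B3LYP-D3(BJ)/def2-SVP estimates the barrier at ωB97M-V/def2-TZVP for a next step computed alike, 1.1 kcal/mol being the allowance: eight of ten or more of the steps counted came within the allowance. Before anything is added, this step's two barriers stand 4.2 kcal/mol apart; after the median is added the sum, 18.8 kcal/mol, stands 0.5 kcal/mol away, within the allowance. This step is one of the 141 steps counted.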